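Question: what is the barrier of the step `CO[C:8]([CH:6]=[CH2:4])=[CH2:3].COC(=O)[C:7]#[C:9]C>>COC(=O)[C:7]1=[C:9](C)[CH2:3][C:8](OC)=[CH:6][CH2:4]1`, and from where is it counted?

Two new bonds have to be made: C4-C7 forms, and C3-C9 forms. No bond breaks outright in the drawing. Three bonds of the diene are redrawn: C8-C3 drops to a single bond, C4-C6 drops to a single bond, and C6-C8 rises to a double bond. C7-C9 is a triple bond in the reactant and a double bond in the product. The drawn product holds a ring of six atoms: C7, C9, C3, C8, C6 and C4. The methoxy group stays on C8, the ester group on C7 and the methyl group on C9. C4 thus ends up bonded to the carbon with the ester group, and C3 to the carbon with the methyl group.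

How high is the saddle point between these structures? What becomes of that height when the kind of energy changes? What is the height counted from, and where does the step lead?

The step drawn here, read from left to right, is a Diels-Alder reaction with an alkyne as the dienophile.

Turning an acyl group about its bond to the alkyne carbon can give more than one saddle point, and only one of them is given here, so its barrier is not shown to be the lowest; in a check of twelve reactions of ester and ketone alkynes (b3lyp-d3bj with def2-svp, three starts each, one group turned) two or three were found, the next about as high as the lowest on ten.

A height needs a convention before it means anything. The level is ωB97M-V/def2-TZVP//B3LYP-D3(BJ)/def2-SVP in the gas phase, the energies are given in electronic energy and a barrier is counted from the separated molecules, unless something else is named. The calculation gives a barrier that comes to 24.2 kcal/mol in electronic energy above the separated molecules at ωB97M-V/def2-TZVP//B3LYP-D3(BJ)/def2-SVP in the gas phase.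

This is the bare electronic energy, the start of the ladder of kinds of energy. Zero-point energy is the first term to enter, and the step then carries a barrier that comes to 25.3 kcal/mol in electronic energy with zero-point energy above the separated molecules at ωB97M-V/def2-TZVP//B3LYP-D3(BJ)/def2-SVP in the gas phase. The enthalpy of activation is the enthalpy of the transition state minus the enthalpy of the starting point, with the vibrational and thermal terms included. For this step the thermal terms lead to a barrier that comes to 24.7 kcal/mol in enthalpy above the separated molecules at ωB97M-V/def2-TZVP//B3LYP-D3(BJ)/def2-SVP in the gas phase. Free energy is the next kind, and here the step has a barrier that comes to 38.5 kcal/mol in free energy (harmonic, 1 atm) above the separated molecules at ωB97M-V/def2-TZVP//B3LYP-D3(BJ)/def2-SVP in the gas phase. The treatment of the low modes is a choice within free energy. With the treatment after Grimme the step shows a barrier that comes to 39.2 kcal/mol in free energy (low modes after Grimme, 1 atm) above the separated molecules at ωB97M-V/def2-TZVP//B3LYP-D3(BJ)/def2-SVP in the gas phase. The standard state is a further choice. Changing it brings a barrier that comes to 36.6 kcal/mol in free energy (harmonic, 1 M) above the separated molecules at ωB97M-V/def2-TZVP//B3LYP-D3(BJ)/def2-SVP in the gas phase. Making both choices brings a barrier that comes to 37.3 kcal/mol in free energy (low modes after Grimme, 1 M) above the separated molecules at ωB97M-V/def2-TZVP//B3LYP-D3(BJ)/def2-SVP in the gas phase.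

All of these are counted from the separated molecules. The two partners also form a complex, and this minimum at the reactant end of the path is a second starting point. Counted from that complex, the step has a barrier that comes to 24.7 kcal/mol in electronic energy above the complex of the two partners at ωB97M-V/def2-TZVP//B3LYP-D3(BJ)/def2-SVP in the gas phase. In free energy, the same complex as zero leads to a barrier that comes to 26.8 kcal/mol in free energy (harmonic, 1 M) above the complex of the two partners at ωB97M-V/def2-TZVP//B3LYP-D3(BJ)/def2-SVP in the gas phase.

Where does the step lead? The path ends at the minimum of the ring drawn above. The step has a -64.6 kcal/mol reaction energy in electronic energy between the minima at the two ends of the path at B3LYP-D3(BJ)/def2-SVP in the gas phase. The step closes with a -64.3 kcal/mol reaction energy in electronic energy between the minima at the two ends of the path at ωB97M-V/def2-TZVP//B3LYP-D3(BJ)/def2-SVP in the gas phase.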